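Student: Given only the drawn structures of this cycloaddition, how close could somebody come to the barrier and to the look of the transition state?

Tutor: Let us begin with what the forecaster could see, and what was hidden from it. It had the two reactants and the product as drawn, the list of bonds that change, the level of theory and the medium. It had no energy, no length and no bond order from the calculation. Here is the reaction with its labels: `[CH2:8]=[N+:9]=[N-:6].COC(=O)[C:5](OC(C)=O)=[CH2:2]>>COC(=O)[C@:5]1(OC(C)=O)[N:6]=[N:9][CH2:8][CH2:2]1`. For the names used below, partner A is `[CH2:8]=[N+:9]=[N-:6]`, which bears N6, C8 and N9, and partner B is `[CH2:2]=[C:5](OC(C)=O)C(=O)OC`, which bears C2 and C5.

Read the drawing before anything else. C8 is the methylene end of partner A and N6 is its terminal nitrogen, with N9 between them. C2 is the unsubstituted methylene end of the double bond in partner B, and C5 carries both the methyl ester group and the acetoxy group. C8-C2 forms and N6-C5 forms, so a ring closes. The product ring has five members, and in it C5 is a carbon with four substituents other than hydrogen.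

Now the reasoning from the structures alone. The forecaster reasoned that the carbon end of the dipole is its nucleophilic end. It thought that the ester group leaves C2 as the electrophilic carbon of the alkene. The pairing of a good nucleophile with such an alkene should make the climb easier than for an alkene with no such group. The forecaster argued that building the fully substituted centre at C5 would add some cost. For the geometry, the forecaster expected the carbon-carbon contact to be the shorter and more advanced of the two, and it expected the nitrogen-carbon contact to be longer. The forecaster pictured both new bonds as still long and the ring as unlike its final shape, so it expected an early transition state.

Then we turn to the calculation, starting with geometry. At the saddle point the reacting atoms form a ring of five atoms, with the carbonyl group of the methyl ester s-cis to the reacting C2-C5 double bond, and the vibrational analysis shows a single imaginary frequency of 419i cm-1. The optimised structure has C8-C2 at 2.11 Å at the transition state. On that carbon-carbon distance, the forecast of 2.18 Å for C8-C2 came out 0.07 Å too long, which counts as a hit. For scale, the finished ring has C8-C2 at 1.53 Å at the product end of the path. The other contact appears as N6-C5 at 2.55 Å at the transition state. The forecast of 2.55 Å for N6-C5 came out exactly right, which counts as a hit.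

How far have the bonds come at that point? A word on terms is needed: by bond order is meant the Wiberg bond order in the IAO basis, by charge the IAO charge, at B3LYP-D3(BJ)/def2-SVP. Counted that way, C8-C2 has covered 41% of the way to its product bond order at the transition state, and N6-C5 has covered 19% of the way to its product bond order. Over both contacts, the two forming bonds have made 30% of their change in bond order on average. As for where the saddle point lies on the path: the blind forecast that the transition state would be early holds: the transition state is early.

Only now do we need energies, and a convention for them: barriers are counted from the separated molecules; unless something else is named they are given in electronic energy, in the gas phase, at ωB97M-V/def2-TZVP//B3LYP-D3(BJ)/def2-SVP. It helps to see what the climb is made of, and at the level of the geometry the 13.7 kcal/mol of electronic energy to distort partner A, the 9.7 kcal/mol of electronic energy to distort partner B and the electronic interaction energy of -18.4 kcal/mol between them add up to the barrier of 5.0 kcal/mol in electronic energy above the separated molecules at B3LYP-D3(BJ)/def2-SVP in the gas phase. The product side lies at a -39.9 kcal/mol reaction energy in electronic energy between the separate, relaxed molecules of the two sides at ωB97M-V/def2-TZVP//B3LYP-D3(BJ)/def2-SVP in the gas phase. With the energies refined on the same geometries, the calculation gives a 9.4 kcal/mol barrier in electronic energy above the separated molecules at ωB97M-V/def2-TZVP//B3LYP-D3(BJ)/def2-SVP in the gas phase. Concerning the height of the climb, the blind forecast of 13.5 kcal/mol for the barrier in electronic energy above the separated molecules at ωB97M-V/def2-TZVP//B3LYP-D3(BJ)/def2-SVP in the gas phase came out 4.1 kcal/mol too high.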